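Notes to self on one rearrangement, forecast against calculation. What the forecaster could see: the two drawn structures, the list of bonds that change, the level and the medium. What it could not see: any energy, any length, any bond order.

The structures. The reactant is `C[C:7](=O)[O:3][CH:9]1N[C:2]1(C)N`, a three-membered ring of C9, a nitrogen and C2. C9 carries an acetoxy group through O3, and C2 carries a methyl group and an amino group. The product is `C[C:7](=O)[C:2](C)(N)N[CH:9]=[O:3]`, an open chain. Between the two pictures C2-C9 breaks, C7-O3 breaks and C2-C7 forms. In the drawing C9-O3 rises to a double bond. The acetyl carbon C7 sits on O3 in the reactant and on C2 in the product. The reacting atoms C2, C9, O3 and C7 make a ring of four at the saddle point.

Now the forecast. The forecaster reasoned that the amino group and the ring nitrogen would push electron density onto C2 as the ring bond stretches. It reasoned that C2 would then attack C7, with O3 stabilised by becoming a carbonyl oxygen on C9. The forecaster judged a four-centre acyl transfer to be awkward, with poorly aligned orbitals, and it expected distortion to be needed for C7 to reach C2. The forecaster concluded that the barrier should lie above that of a simple ring opening but below that of an unassisted acyl shift. On geometry, it expected the breaking ring bond to be stretched past its normal length. It expected the forming carbon-carbon bond to be somewhat longer than the breaking one, since the release of energy and the donors on C2 would let the new bond begin while the old one is partly intact. From those two distances the forecaster inferred that the transition state would be central.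

Then the calculation, geometry to begin with. The saddle point shows lengths of 1.80 Å for C2-C9 and 1.82 Å for C7-O3 and 2.21 Å for C2-C7 at the transition state. A word on terms: by bond order is meant the Wiberg bond order in the IAO basis, by charge the IAO charge, at B3LYP-D3(BJ)/def2-SVP on the data set's geometries. The calculation gives C2-C9 with a bond order of 0.44 at the transition state, C7-O3 with a bond order of 0.39 and C2-C7 with a bond order of 0.29. For the bond to the new carbonyl oxygen it gives C9-O3 with a bond order of 1.21. On how far each has come: C2-C9 has made 52% of its change in bond order, and C7-O3 has made 64% of its change in bond order. For the new bond, C2-C7 has made 32% of its change in bond order. Two facts to keep: C2-C9 is further along than C2-C7 at the transition state, and C7-O3 is further along than C2-C7 at the transition state. As an average, the three forming and breaking bonds have made 50% of their change in bond order on average at the transition state. The charges around the four-membered ring come out as 0.13 e on C2, 0.46 e on C7 and -0.50 e on O3, and C9 completes the set with 0.31 e on C9.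

Now the energies. The convention: unless something else is named, an energy here is an electronic energy at B3LYP-D3/TZVP in the gas phase, and a barrier is counted from the reactant as the data set optimised it on its own. The saddle point and the energies, at B3LYP-D3/TZVP, come from the RGD1 data set, which assigned the saddle point to this reaction with a trained classifier and reports no path followed from it at a DFT level; ours, on the data set's geometries, are the bond orders and charges, at B3LYP-D3(BJ)/def2-SVP. The data set lists this step in the opposite direction: the side told here as the reactant is the one that it lists as the product, and the barrier told here is counted from the data set's own energies of the saddle point and of that side. The calculation gives a barrier of 67.3 kcal/mol in electronic energy at B3LYP-D3/TZVP in the gas phase (above the reactant as the data set optimised it on its own). For the two sides set against each other it gives a reaction energy in electronic energy at B3LYP-D3/TZVP in the gas phase (between the molecules of the two sides, each as the data set optimised it on its own) that comes to -27.5 kcal/mol. For the way back it gives a reverse barrier in electronic energy at B3LYP-D3/TZVP in the gas phase (above the product as the data set optimised it on its own) that comes to 94.9 kcal/mol.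

Verdicts, item by item. On the barrier: the blind forecast of 38.0 kcal/mol for the barrier in electronic energy at B3LYP-D3/TZVP in the gas phase (above the reactant as the data set optimised it on its own) was 29.3 kcal/mol too low. On the breaking ring bond: the blind forecast of 2.05 Å for C2-C9 at the transition state was 0.25 Å too long. On the forming carbon-carbon bond: the forecast of 2.15 Å for C2-C7 was 0.06 Å too short, which counts as a hit. On the position of the saddle point: the blind forecast that the transition state would be central holds: the saddle point is central.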